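I start with what the drawing tells me. The reactant is `C/[CH:9]=[CH:4]/[CH2:8][O:2]/[CH:7]=[CH:3]/OC(F)(F)F`. O2 is an ether oxygen with C8 on one side and C7 on the other. C8 is a methylene carbon, and it is joined to C4. C4 is doubly bonded to C9, and C9 carries a methyl group. On the other side of O2, C7 is doubly bonded to C3, and C3 carries a trifluoromethoxy group. That gives me six atoms in a row: C3, C7, O2, C8, C4, C9.

Now the product, `C[C@@H:9]([CH:4]=[CH2:8])[C@H:3](OC(F)(F)F)[CH:7]=[O:2]`. C3 is joined to C9. O2 is no longer joined to C8. I commit to that: C3-C9 forms and O2-C8 breaks. The other four bonds go along. C7-O2 rises to a double bond, and that gives the aldehyde group. C8-C4 rises to a double bond, and that gives the vinyl group. C3-C7 drops to a single bond. C4-C9 drops to a single bond. C3 and C9 both end as stereocentres, one with the trifluoromethoxy group and one with the methyl group.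

At the saddle point the reacting atoms form a ring of six atoms, and its shape is a boat. The saddle point and the minima on both sides were optimised at B3LYP-D3(BJ)/def2-SVP in the gas phase. Every other level is a single point on those structures.

What is open? How high is the barrier? And what does each other level do to it?

I fix my convention now: energies are given in electronic energy at B3LYP-D3(BJ)/def2-SVP in the gas phase, unless something else is named, and a barrier is counted from the reactant at its lowest located minimum.

Shifts come ahead of the barriers. I keep the geometry's own functional and change the basis set: going from B3LYP-D3(BJ)/def2-SVP to B3LYP-D3(BJ)/def2-TZVP//B3LYP-D3(BJ)/def2-SVP, in electronic energy in the gas phase, moves the barrier, counted from the reactant at its lowest located minimum, by 0.5 kcal/mol, which counts as about the same. Next level in my order: going from B3LYP-D3(BJ)/def2-SVP to PBE0-D3(BJ)/def2-TZVP//B3LYP-D3(BJ)/def2-SVP, in electronic energy in the gas phase, raises the barrier, counted from the reactant at its lowest located minimum, by 3.6 kcal/mol. Then the three levels of the last family, one by one. For the first of them, going from B3LYP-D3(BJ)/def2-SVP to ωB97X-D/6-311+G(d,p)//B3LYP-D3(BJ)/def2-SVP, in electronic energy in the gas phase, raises the barrier, counted from the reactant at its lowest located minimum, by 6.3 kcal/mol. For the second, going from B3LYP-D3(BJ)/def2-SVP to ωB97X-D/def2-SVP//B3LYP-D3(BJ)/def2-SVP, in electronic energy in the gas phase, raises the barrier, counted from the reactant at its lowest located minimum, by 8.1 kcal/mol. For the third, going from B3LYP-D3(BJ)/def2-SVP to ωB97X-D/def2-TZVP//B3LYP-D3(BJ)/def2-SVP, in electronic energy in the gas phase, raises the barrier, counted from the reactant at its lowest located minimum, by 7.6 kcal/mol.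

Now the reaction energies, same order. The geometry's own level has a -17.0 kcal/mol reaction energy in electronic energy between the separate, relaxed molecules of the two sides at B3LYP-D3(BJ)/def2-SVP in the gas phase. The next single point has a -16.5 kcal/mol reaction energy in electronic energy between the separate, relaxed molecules of the two sides at B3LYP-D3(BJ)/def2-TZVP//B3LYP-D3(BJ)/def2-SVP in the gas phase. Then comes a -16.7 kcal/mol reaction energy in electronic energy between the separate, relaxed molecules of the two sides at PBE0-D3(BJ)/def2-TZVP//B3LYP-D3(BJ)/def2-SVP in the gas phase. The last family opens with a -19.9 kcal/mol reaction energy in electronic energy between the separate, relaxed molecules of the two sides at ωB97X-D/6-311+G(d,p)//B3LYP-D3(BJ)/def2-SVP in the gas phase. It goes on with a -18.9 kcal/mol reaction energy in electronic energy between the separate, relaxed molecules of the two sides at ωB97X-D/def2-SVP//B3LYP-D3(BJ)/def2-SVP in the gas phase. It closes with a -18.2 kcal/mol reaction energy in electronic energy between the separate, relaxed molecules of the two sides at ωB97X-D/def2-TZVP//B3LYP-D3(BJ)/def2-SVP in the gas phase.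

That leaves the barriers themselves, again in this order of levels: with the saddle point and the minima on both sides kept as optimised at B3LYP-D3(BJ)/def2-SVP, the barrier in electronic energy above the reactant at its lowest located minimum in the gas phase comes to 28.3 kcal/mol at B3LYP-D3(BJ)/def2-SVP, 27.9 kcal/mol at B3LYP-D3(BJ)/def2-TZVP, 31.9 kcal/mol at PBE0-D3(BJ)/def2-TZVP, 34.7 kcal/mol at ωB97X-D/6-311+G(d,p), 36.4 kcal/mol at ωB97X-D/def2-SVP and 35.9 kcal/mol at ωB97X-D/def2-TZVP.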